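`C[C:6](C)=[S+:4][O-:9].c1ccc([C:8]#[CH:7])nc1>>C[C:6]1(C)[S:4][O:9][CH:7]=[C:8]1c1ccccn1`

`C[C:6](C)=[S+:4][O-:9].Fc1cc(F)cc([C:8]#[CH:7])c1>>C[C:6]1(C)[S:4][O:9][CH:7]=[C:8]1c1cc(F)cc(F)c1`

Read from left to right, both reactions drawn here are of one class: each is a 1,3-dipolar cycloaddition of a sulfine (a thiocarbonyl oxide) to an alkyne.

The single change between the two structures is the group on C8. In the 2-pyridyl member that group is a pyridine ring bound through the ring carbon next to its nitrogen; in the 3,5-difluorophenyl member it is a benzene ring with a fluorine atom on each of the two ring carbons meta to the point of attachment. The sulfine is the same molecule in each member: S4 is double-bonded to C6, which bears two methyl groups, and singly bonded to O9, with a formal positive charge on S4 and a formal negative charge on O9. The alkyne is terminal: C7 carries a hydrogen atom, C8 carries the varied group, and a triple bond joins them. Two bonds form, C6-C8 and O9-C7, and no bond breaks as drawn. C6-S4 drops to a single bond, and C8-C7 is drawn as a double bond in the product. The varied group stands directly on a reacting atom, C8, which gains the bond to C6. Each product is a neutral ring of five atoms, in the sequence C6, S4, O9, C7, C8, with the two methyl groups on C6 and the varied group on C8.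

Which barrier is the lower is said only for gaps over 1.0 kcal/mol; the barriers are told at B3LYP-D3(BJ)/def2-SVP, in the gas phase, all of them; the two barriers have one kind of zero: the separated molecules; the geometries come from B3LYP-D3(BJ)/def2-SVP for both kinds of energy, the harmonic frequencies from the same level; 298.15 K and 1 atm, ideal gas, are the conditions of the free energies; from two separated molecules a barrier in free energy also counts the free motion that is lost when the two move as one at the saddle point, which the electronic energy leaves out.

In electronic energy, the 2-pyridyl member has a barrier of 9.2 kcal/mol and the 3,5-difluorophenyl member one of 11.4 kcal/mol: the 2-pyridyl member has the lower one, by 2.2 kcal/mol.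

In free energy one finds a barrier of 23.4 kcal/mol for the 2-pyridyl member and of 25.1 kcal/mol for the 3,5-difluorophenyl member; the gap is 1.7 kcal/mol, and the lower barrier is the 2-pyridyl member's.

Between electronic energy and free energy the two barriers move by +14.2 kcal/mol (the 2-pyridyl member) and +13.7 kcal/mol (the 3,5-difluorophenyl member); the gap between the two, counted as the 3,5-difluorophenyl member's barrier less the 2-pyridyl member's, changes from +2.2 kcal/mol to +1.7 kcal/mol, by 0.5 kcal/mol.

With 562 pairs of 457 reactions of this class counted, by size, the median move is 13.5 kcal/mol for a barrier and 0.4 kcal/mol for a gap, and eight gaps of ten move by 0.7 kcal/mol or less; 276 of the pairs have a gap that is called in electronic energy: in free energy the order is kept in 221 of these, turned round in none and too close to call in 55; this pair is one of those counted.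

Where a further pair of the class comes in, the gap in free energy is estimated as the gap in electronic energy, plus or minus 0.7 kcal/mol in eight cases of ten; against a gap's 0.4 kcal/mol, a barrier's own median move is 13.5 kcal/mol: twice as much or more; what is counted is how the change of the kind of energy carries through a pair, not the error of the harmonic treatment.

This pair's own move of the gap, 0.5 kcal/mol, lies within the 0.7 kcal/mol of eight in ten; the pair's order holds: the 2-pyridyl member has the lower barrier in electronic energy and in free energy.

How often such an estimate holds was counted on some computed cases of the class; for further cases it may hold less often.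

A basis as small as def2-SVP describes oxidised sulfur poorly. B3LYP-D3(BJ)/def2-SVP puts the electronic barriers too low: on the same geometries ωB97M-V/def2-TZVP gives 21.0 kcal/mol for the 2-pyridyl member and 22.8 kcal/mol for the 3,5-difluorophenyl member.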